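Which bonds change in the step drawn here, and how high is its barrier?

Read off the reaction as drawn, `C[C:1]#[N+:6][CH-:3][C:8](C(F)(F)F)=[CH2:2]>>C[C:1]1=[N:6][CH:3]=[C:8](C(F)(F)F)[CH2:2]1`, a methyl group sits on C1 and a trifluoromethyl group on C8. The step drawn here, read from left to right, is a 1,5-electrocyclisation of a C-vinyl nitrile ylide.

The reactant is an open chain of five reacting atoms, in the order C1, N6, C3, C8, C2. C1 stands at one end: it bears the methyl group and is joined to N6 by a triple bond. N6 carries a formal positive charge and has C1 and C3 as its two neighbours. C3 carries a formal negative charge, bears one hydrogen and links N6 to C8. C8 bears the trifluoromethyl group and is joined to C2 by a double bond. C2 is a methylene end with two hydrogens, and it has no bond to C1 in the reactant. C1 and C2 stand at the two ends of this chain, so a bond between them closes a ring.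

That is the one bond that is made: C1-C2 forms, and no bond breaks. C8-C2 drops to a single bond. C3-C8 rises to a double bond. C1-N6 passes from a triple bond to a double bond. N6 and C3 are joined by a single bond in both structures as drawn. No hydrogen changes place: C2 keeps two and C3 keeps one.

The product is a five-membered ring of four carbons and one nitrogen, and it carries no formal charges. Its new methylene link, C2, stands between C1 and C8, and the methyl and trifluoromethyl groups stay on the carbons that bore them.

Counted from the reactant at its lowest located minimum; in this class one molecule passes through the saddle point; all at B3LYP-D3(BJ)/def2-SVP, geometries and harmonic frequencies too, as an ideal gas at 298.15 K and 1 atm. A Gibbs free energy of activation adds to the electronic barrier the changes in zero-point energy, thermal enthalpy and, times minus the temperature, entropy. In electronic energy 13.6 kcal/mol, in free energy 14.0 kcal/mol: this reaction's correction comes to +0.4 kcal/mol. The entropy term alone comes to +1.4 kcal/mol: a single molecule keeps its translation and nearly all its rotation on the way to the saddle point. In the 66 reactions counted for this class the median correction is +0.7 kcal/mol, four in five from -0.2 kcal/mol to +1.0 kcal/mol; here it lies inside that range. Adding 0.7 kcal/mol to the electronic barrier of each of these reactions gave the one in free energy to within 0.9 kcal/mol in at least four cases in five: the margin to keep. Here: 13.6 kcal/mol plus 0.7 kcal/mol makes 14.3 kcal/mol, against 14.0 kcal/mol computed: 0.3 kcal/mol apart, inside the margin.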